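`C[B-:6](C)([CH2:4][CH:5]=[CH2:3])[N+:2](C(F)F)=[CH2:8]`

The ring where the bonds change has six atoms, B6, C4, C5, C3, C8 and N2, and it belongs to this step: `C[B-:6](C)([CH2:4][CH:5]=[CH2:3])[N+:2](C(F)F)=[CH2:8]>>C[B:6](C)[N:2](C(F)F)[CH2:8][CH2:3][CH:5]=[CH2:4]`. As drawn, from left to right, this step is a transfer of the allyl group from boron to the imine carbon within the adduct of an allylborane with an imine, over a ring of six, giving an aminoborane.

Notes on the left side: one molecule, with B6 formally negative and bonded directly to N2, formally positive. The allyl group is attached to B6 through C4, and its double bond is C3-C5, with C3 as the terminal carbon. N2 is double-bonded to C8, a methylene end. N2 also carries a difluoromethyl group, and B6 carries two methyl groups.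

The right side is again one molecule, now with no formal charges anywhere: B6 has three bonds, and N2 carries a chain of four carbons, C8, C3, C5, C4, with a terminal double bond.

New on the right is C3-C8, the carbon-carbon bond that ties the allyl terminus to the imine carbon. Gone is C4-B6, the bond that held the allyl group on boron. C3-C5 drops to a single bond, C5-C4 rises to a double bond, and N2-C8 drops to a single bond. The allyl carbons are bound through C3 on the right, the end opposite C4. At the saddle point the six atoms of the ring lie roughly as in the boat form of cyclohexane.

The geometries, the harmonic frequencies and the energies all come from one level, B3LYP-D3(BJ)/def2-SVP in the gas phase; in this class one molecule becomes another; both reaction energies are differences between the reactant and the product, each at its lowest located minimum, product side less reactant side. This step's reaction energy is -38.3 kcal/mol in electronic energy and -36.8 kcal/mol with zero-point energy: a correction of +1.5 kcal/mol. Every vibration keeps some energy even at absolute zero, its zero-point energy; the number of molecules stays the same, so no free motion is traded for vibration: the correction comes from vibrations that have grown stiffer or softer. Class aside, over 14,077 computed steps in which one molecule becomes another, none larger than 26 non-hydrogen atoms, the middle one of the corrections is 0.0 kcal/mol; four in five stay between -0.9 kcal/mol and +1.8 kcal/mol; a step of an unknown class can go by its electronic reaction energy alone, give or take 1.8 kcal/mol. Within the class, over 42 counted steps, the correction has its median at +1.8 kcal/mol; +1.4 kcal/mol to +2.2 kcal/mol holds four of five; this step's own correction lies inside that range. On a further step of the class the estimate of the reaction energy with zero-point energy is its electronic reaction energy plus 1.8 kcal/mol, give or take 0.4 kcal/mol (how far that range reaches from its median); it is the correction's spread that the margin measures: how accurate the reaction energy is at this level is another matter. This step by the coarser rule: -38.3 kcal/mol unchanged, against -36.8 kcal/mol from the calculation, a gap of 1.5 kcal/mol, inside that rule's margin of 1.8 kcal/mol. With the class known, -38.3 kcal/mol plus 1.8 kcal/mol comes to -36.5 kcal/mol, which leaves 0.3 kcal/mol to the computed -36.8 kcal/mol, inside the class's margin of 0.4 kcal/mol; here the class's rule comes nearer.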